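A: The forecaster could see the structures, the bonds that change, the level, the medium and the question asked. It could see no number from the calculation.

B: Then show me what it had in front of it.

A: As drawn: `C1(C(=O)N(C(C=1c1ccc(Cl)cc1)=O)C)N[c:5]1cc(c(Cl)[cH:4][cH:6]1)C(O)=O.[CH3:8]>>C1(C(N(C(C=1N[C:5]1[C@@H:6]([CH3:8])[CH:4]=C(Cl)C(=C1)C(O)=O)=O)C)=O)c1ccc(cc1)Cl`.

A: The step is an attack of a small carbon radical at a carbon of a six-membered aromatic ring.

B: Which atoms are involved?

A: C8 is the carbon of the methyl radical, and C6 is a ring carbon that carries a hydrogen. C6 lies between C5 and C4, and C5 bears the nitrogen. C6-C8 forms. In the product, C5-C6 and C6-C4 are drawn as single bonds.

B: What did the forecaster make of the barrier?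

A: The forecaster judged the methyl radical to be nearly neutral and slightly nucleophilic. It reasoned that the addition to plain benzene would serve as the reference. The forecaster argued that the substituents extend the pi system and lower the acceptor orbital, so the barrier should drop below that reference.

B: Anything else on that side?

A: Long-range attraction between the radical and the large substrate might lower the saddle point slightly. The forecaster thought that the new radical would spread onto the amino nitrogen and the acid carbonyl.

B: And the forming bond?

A: The forecaster reasoned that the step would release energy, so the transition state should be early with the forming bond long. It judged that the lowered barrier should stretch C6-C8 a little further.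

B: Now the calculation. On what footing do the numbers stand?

A: For what comes now, the measure is gas-phase electronic energy, from the separate molecules.

A: The source of the energies and geometries is the neural network potential OrbMol v2. One initial conformer underlies the barrier.

B: How high is the climb?

A: The computation returns a barrier of 5.2 kcal/mol.

A: The blind forecast of 6.5 kcal/mol for the barrier lies 1.3 kcal/mol over the calculated value.

B: And the energy of the whole step?

A: Here we have a reaction energy of -21.5 kcal/mol, between the separated, relaxed molecules of the two sides.

B: What about the two ring bonds at C6?

A: The computed geometry shows C5-C6 measuring 1.39 Å at the path's start and C6-C4 measuring 1.38 Å at the reactant end. Next come C5-C6 measuring 1.41 Å at the saddle point and C6-C4 measuring 1.40 Å in the transition structure. Then come C5-C6 measuring 1.50 Å at the path's end and C6-C4 measuring 1.49 Å at the product end of the path.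

B: And the new bond itself?

A: The computed product has C6-C8 measuring 1.55 Å at the path's end. The saddle point shows C6-C8 measuring 2.23 Å at the saddle point.

A: The guess of 2.32 Å for C6-C8 is 0.09 Å longer than the calculated value. The potential aims to copy ωB97M-V/def2-TZVPD. A correction fitted to DFT on related steps raised the energy of the separated reactants by four tenths of a kcal/mol.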